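The drawn molecule `O=[C:6]1[CH2:3][C@:2](c2ccccc2Cl)(C(F)(F)F)[O:1]1` is a lactone built on a four-membered ring of O1, C2, C3 and C6. C6 is the carbonyl carbon: it bears the exocyclic oxygen and is bonded to the ring oxygen O1 and to C3. C3 is a methylene carbon with two hydrogens. C2 is the quaternary ring carbon: it is bonded to O1 and C3 and carries two substituents, an ortho-chlorophenyl ring and a trifluoromethyl group. The ring therefore holds four bonds, O1-C6, C3-C6, C3-C2 and C2-O1, and they fall into two opposite pairs. Each pair defines one path.

The first path is the loss of carbon dioxide: `O=[C:6]1[CH2:3][C@:2](c2ccccc2Cl)(C(F)(F)F)[O:1]1>>O=[C:6]=[O:1].FC(F)(F)[C:2](c1ccccc1Cl)=[CH2:3]`. Here C3-C6 and C2-O1 break, while O1-C6 rises to a double bond and C3-C2 rises to a double bond. Carbon dioxide carries away C6 and O1, and the remaining alkene keeps both substituents on C2 and ends in the methylene carbon C3. The second path is the loss of a ketene: `O=[C:6]1[CH2:3][C@@:2](c2ccccc2Cl)(C(F)(F)F)[O:1]1>>O=[C:6]=[CH2:3].FC(F)(F)[C:2](c1ccccc1Cl)=[O:1]`. Here C3-C2 and O1-C6 break, while C3-C6 rises to a double bond and C2-O1 rises to a double bond. Ketene takes C3 and C6 with it, and the remaining ketone has O1 as its carbonyl oxygen on C2, flanked by the aryl ring and the trifluoromethyl group. The lactones drawn for the two paths are mirror images, but either enantiomer can take either path.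

The forecaster assumed that opening the four-membered ring would help both paths alike. The forecaster reasoned that carbon dioxide would pull its path strongly downhill and that this pull would already be felt at the transition state. Ketene was thought to be a high-energy fragment that would keep its path nearer to thermoneutral with a high barrier. The forecaster thought that the substituents on C2 would roughly cancel between the paths. The forecaster expected that the loss of carbon dioxide path would have the lower barrier by a clear margin and that the trifluoromethyl group would compress that margin somewhat.

What follows is electronic energy at ωB97M-V/def2-TZVP on geometries from B3LYP-D3(BJ)/def2-SVP in the gas phase wherever nothing else is named, with each barrier counted from the reactant at its lowest located minimum. On the order of the two barriers, the blind forecast that the loss of carbon dioxide path would have the lower barrier holds: the barrier in electronic energy above the reactant at its lowest located minimum at ωB97M-V/def2-TZVP//B3LYP-D3(BJ)/def2-SVP in the gas phase on the loss of carbon dioxide path, 49.4 kcal/mol, is lower than that on the loss of a ketene path, 62.1 kcal/mol. The size of the gap comes next. The blind forecast of 7.0 kcal/mol for the gap by which the loss of carbon dioxide path would lie below the other, both barriers taken in electronic energy above the reactant at its lowest located minimum at ωB97M-V/def2-TZVP//B3LYP-D3(BJ)/def2-SVP in the gas phase, came out 5.7 kcal/mol too small.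

For the two saddle points, the barrier in electronic energy above the reactant at its lowest located minimum at ωB97M-V/def2-TZVP//B3LYP-D3(BJ)/def2-SVP in the gas phase of the loss of a ketene path lies 12.7 kcal/mol above that of the loss of carbon dioxide path. On these energies, the loss of carbon dioxide path is favoured over the loss of a ketene path, of the paths computed. For the method behind the geometries, the barrier in electronic energy above the reactant at its lowest located minimum at B3LYP-D3(BJ)/def2-SVP in the gas phase on the loss of carbon dioxide path, 41.3 kcal/mol, is lower than that on the loss of a ketene path, 56.6 kcal/mol. The overall change between the two sides of each reaction is a separate quantity. The reaction energy in electronic energy between the separate, relaxed molecules of the two sides at ωB97M-V/def2-TZVP//B3LYP-D3(BJ)/def2-SVP in the gas phase on the loss of carbon dioxide path, -8.5 kcal/mol, is lower than that on the loss of a ketene path, 36.8 kcal/mol. At this level the loss of a ketene path lies further from thermoneutral than the other path, not nearer as the forecaster had guessed.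

What do the two transition states look like? By bond order is meant the Wiberg bond order in the IAO basis, by charge the IAO charge, at B3LYP-D3(BJ)/def2-SVP. The loss of carbon dioxide path is taken up through its two breaking bonds, C3-C6 and C2-O1. C3-C6 has covered 37% of the way to its product bond order at the transition state of the loss of carbon dioxide path, and C2-O1 has covered 81% of the way to its product bond order. At the transition state of the loss of carbon dioxide path, C3-C6 is less advanced than C2-O1, and the transition state of the loss of carbon dioxide path is central. The loss of a ketene path has its own two breaking bonds, C3-C2 and O1-C6. C3-C2 has covered 64% of the way to its product bond order at the transition state of the loss of a ketene path, and O1-C6 has covered 60% of the way to its product bond order. C3-C2 and O1-C6 are about equally far along at the transition state of the loss of a ketene path, and the transition state of the loss of a ketene path is late.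

The charges on the four ring atoms set the two saddle points side by side. At the methylene carbon, the charge on C3 at the transition state of the loss of carbon dioxide path, -0.37 e, is more positive than that at the transition state of the loss of a ketene path, -0.43 e. At the carbon bearing the two substituents, the charge on C2 at the transition state of the loss of a ketene path, 0.29 e, is more positive than that at the transition state of the loss of carbon dioxide path, 0.16 e. At the ring oxygen, the charge on O1 at the transition state of the loss of carbon dioxide path, -0.52 e, is more negative than that at the transition state of the loss of a ketene path, -0.43 e. At the carbonyl carbon, the charge on C6 at the transition state of the loss of carbon dioxide path, 0.58 e, is more positive than that at the transition state of the loss of a ketene path, 0.48 e.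

Does the barrier go along with the charge on C6 at the transition state?

In this pair the lower barrier in electronic energy above the reactant at its lowest located minimum at ωB97M-V/def2-TZVP//B3LYP-D3(BJ)/def2-SVP in the gas phase goes with the more positive charge on C6 at the transition state.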